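Bonds to make in `CO[C:5]([CH:4]=[CH2:7])=[CH2:9].c1cc(C[CH:3]=[O:8])ccn1>>CO[C:5]1=[CH:4][CH2:7][O:8][C@@H:3](Cc2ccncc2)[CH2:9]1`: C9-C3 and C7-O8. No bond is drawn as broken outright, yet C3-O8 drops to a single bond, C9-C5 and C4-C7 each drop to a single bond, and C5-C4 rises to a double bond. The new ring of the product runs through C3, O8, C7, C4, C5 and C9, six atoms, with the methoxy group on C5 and the methylene-linked pyridine ring on C3. The step drawn here, read from left to right, is a hetero-Diels-Alder reaction of a diene with a heterodienophile.

The saddle point and the minima on both sides were optimised at B3LYP-D3(BJ)/def2-SVP. At that saddle point the reacting atoms form a ring of six atoms, and the shape is exo. Every other level here is a single point on those structures. How high is the barrier at the geometry's own level? How far does its number differ at each of the others, and what does the reaction energy come to?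

What follows is electronic energy at B3LYP-D3(BJ)/def2-SVP in the gas phase, with each barrier counted from the separated molecules, wherever nothing else is named. The step starts with a 16.0 kcal/mol barrier at B3LYP-D3(BJ)/def2-SVP in the gas phase, in electronic energy, above the separated molecules. Its balance between the two sides is a -29.5 kcal/mol reaction energy at B3LYP-D3(BJ)/def2-SVP in the gas phase, in electronic energy, between the separate, relaxed molecules of the two sides.

Now the single points, one name at a time, beginning with M06-2X/6-311+G(d,p). Here the step has a 21.1 kcal/mol barrier at M06-2X/6-311+G(d,p)//B3LYP-D3(BJ)/def2-SVP in the gas phase, in electronic energy, above the separated molecules. Its balance comes to a -31.0 kcal/mol reaction energy at M06-2X/6-311+G(d,p)//B3LYP-D3(BJ)/def2-SVP in the gas phase, in electronic energy, between the separate, relaxed molecules of the two sides. With B3LYP-D3(BJ)/def2-SVP as the reference, M06-2X/6-311+G(d,p)//B3LYP-D3(BJ)/def2-SVP gives a barrier, counted from the separated molecules, that is 5.1 kcal/mol higher, in electronic energy in the gas phase.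

A change of basis set brings in M06-2X/def2-TZVP. The calculation there has a 22.6 kcal/mol barrier at M06-2X/def2-TZVP//B3LYP-D3(BJ)/def2-SVP in the gas phase, in electronic energy, above the separated molecules. Beside it stands a -30.2 kcal/mol reaction energy at M06-2X/def2-TZVP//B3LYP-D3(BJ)/def2-SVP in the gas phase, in electronic energy, between the separate, relaxed molecules of the two sides. With B3LYP-D3(BJ)/def2-SVP as the reference, M06-2X/def2-TZVP//B3LYP-D3(BJ)/def2-SVP gives a barrier, counted from the separated molecules, that is 6.6 kcal/mol higher, in electronic energy in the gas phase.

Another name on the list is ωB97X-D/def2-TZVP. This single point yields a 21.7 kcal/mol barrier at ωB97X-D/def2-TZVP//B3LYP-D3(BJ)/def2-SVP in the gas phase, in electronic energy, above the separated molecules. For the two sides it yields a -29.0 kcal/mol reaction energy at ωB97X-D/def2-TZVP//B3LYP-D3(BJ)/def2-SVP in the gas phase, in electronic energy, between the separate, relaxed molecules of the two sides. With B3LYP-D3(BJ)/def2-SVP as the reference, ωB97X-D/def2-TZVP//B3LYP-D3(BJ)/def2-SVP gives a barrier, counted from the separated molecules, that is 5.7 kcal/mol higher, in electronic energy in the gas phase.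

Then comes ωB97M-V/def2-TZVP. Its entry for the saddle point is a 21.6 kcal/mol barrier at ωB97M-V/def2-TZVP//B3LYP-D3(BJ)/def2-SVP in the gas phase, in electronic energy, above the separated molecules. Its entry for the product side is a -29.9 kcal/mol reaction energy at ωB97M-V/def2-TZVP//B3LYP-D3(BJ)/def2-SVP in the gas phase, in electronic energy, between the separate, relaxed molecules of the two sides. With B3LYP-D3(BJ)/def2-SVP as the reference, ωB97M-V/def2-TZVP//B3LYP-D3(BJ)/def2-SVP gives a barrier, counted from the separated molecules, that is 5.6 kcal/mol higher, in electronic energy in the gas phase.

That leaves PBE0-D3(BJ)/def2-TZVP. The step now has a 16.3 kcal/mol barrier at PBE0-D3(BJ)/def2-TZVP//B3LYP-D3(BJ)/def2-SVP in the gas phase, in electronic energy, above the separated molecules. The balance reads out as a -33.1 kcal/mol reaction energy at PBE0-D3(BJ)/def2-TZVP//B3LYP-D3(BJ)/def2-SVP in the gas phase, in electronic energy, between the separate, relaxed molecules of the two sides. With B3LYP-D3(BJ)/def2-SVP as the reference, PBE0-D3(BJ)/def2-TZVP//B3LYP-D3(BJ)/def2-SVP moves the barrier, counted from the separated molecules, by no more than 0.3 kcal/mol, in electronic energy in the gas phase: the two values count as about the same.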